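The reacting atoms of `C/[N:2]=[CH:1]/[CH:4]=[CH:9]\[O:3][C:8](=O)c1cccnc1>>C[N:2](/[CH:1]=[CH:4]\[CH:9]=[O:3])[C:8](=O)c1cccnc1` carry these groups as drawn: N2 bears a methyl group, and C8 bears a carbonyl oxygen and a pyridine ring, attached through a ring carbon with one carbon between it and the ring nitrogen.

As drawn, from left to right, this step is a 1,5-shift of an acyl group from oxygen to nitrogen.

What is the molecule on the left? It is an open chain that runs N2, C1, C4, C9, O3, with the acyl group on O3. N2 and C1 are joined by the double bond of an imine, C4 and C9 by a carbon-carbon double bond, and C1, C4 and C9 each carry one hydrogen. O3 is the single-bonded oxygen of an ester and joins C8 to the alkene carbon C9.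

What is the molecule on the right? It is an amide: the carbonyl carbon C8 stands on N2, which also bears C1 and the methyl group. The chain ends in an aldehyde group, made up of C9 and O3.

Which bonds differ between the two sides? N2-C8 forms as a new bond, and O3-C8 breaks. Along the chain, N2-C1 drops to a single bond, C1-C4 rises to a double bond, C4-C9 drops to a single bond and C9-O3 rises to a double bond.

Each reaction energy is taken between the reactant and the product, each at its lowest located minimum; the comparison is of electronic energies in the gas phase; both levels are run on one set of geometries, from B3LYP-D3(BJ)/def2-SVP.

This step's reaction energy is -6.2 kcal/mol at B3LYP-D3(BJ)/def2-SVP and -4.5 kcal/mol at B3LYP-D3(BJ)/def2-TZVP: the reaction energy shifts by +1.7 kcal/mol.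

Over 156 counted steps of this class, the same change of level shifts the reaction energy by +1.5 kcal/mol in the median, by +0.6 kcal/mol to +2.4 kcal/mol in eight of ten; among those counted, this step lies inside that span.

As to a further step of the class, its reaction energy at B3LYP-D3(BJ)/def2-SVP plus 1.5 kcal/mol stands for the one at B3LYP-D3(BJ)/def2-TZVP, usually to within 0.9 kcal/mol (how far that span reaches from its median); it is the shift's spread that the margin measures: how near either level comes to the true value is another matter.

On this step: -6.2 kcal/mol plus 1.5 kcal/mol gives -4.7 kcal/mol; the value computed at B3LYP-D3(BJ)/def2-TZVP is -4.5 kcal/mol, a gap of 0.2 kcal/mol, inside the margin.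

How often such an estimate holds was counted on some computed cases of the class; for further cases it may hold less often.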